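Which bonds change in the step `N#C[C:2]1(C#N)[CH2:5][N:3]1c1cc(F)cc(F)c1>>N#C[C-:2](C#N)[N+:3](c1cc(F)cc(F)c1)=[CH2:5]`, and how high is its barrier?

The reactant `N#C[C:2]1(C#N)[CH2:5][N:3]1c1cc(F)cc(F)c1` is built on a three-membered ring of one nitrogen and two carbons. C2 is the quaternary ring carbon and carries two cyano groups. N3 is the ring nitrogen and carries a phenyl ring with fluorine at both meta positions. C5 is the ring methylene, with two hydrogens and no further group. So the two cyano groups sit on one ring carbon, the fluorinated phenyl group sits on the atom next to it, and the other ring carbon bears hydrogens alone.

The product `[CH2:5]=[N+:3](c1cc(F)cc(F)c1)[C-:2](C#N)C#N` is an open chain of the same three atoms, with N3 between C2 and C5. C2 still carries both cyano groups and is drawn with a formal negative charge. N3 still carries the fluorinated phenyl group and is drawn with a formal positive charge. C5 is a terminal methylene joined to N3 by a double bond. The two formal charges cancel, and reactant and product hold the same atoms, so this is an isomerisation of one molecule.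

Reading across the arrow, C2-C5 breaks, and that opens the ring. N3-C5 rises to a double bond. C2 stays bonded to N3 on both sides of the arrow. No new bond joins atoms that were apart in the reactant. In curved-arrow terms, the electron pair of C2-C5 ends on C2, where the negative charge is drawn, and the lone pair of N3 passes into the new pi bond to C5. What remains to answer is the height of the climb.

No structure was relaxed in a solvent: each number there rests on single points at the gas-phase geometries and is set against the gas phase; energies are electronic, at B3LYP-D3(BJ)/def2-SVP, the barrier counted from the minimum at the reactant end of the path; 0.5 kcal/mol or less counts as about the same. The saddle point in question is the one through which C2-C5 breaks. The calculation gives the ring opening a barrier of 24.9 kcal/mol in the gas phase. The conductor-like model lowers the barrier by 2.1 kcal/mol in acetonitrile and lowers it by 0.9 kcal/mol in toluene. SMD lowers the barrier by 1.9 kcal/mol in acetonitrile and lowers it by 1.1 kcal/mol in toluene. The conductor-like model and SMD lie within 0.5 kcal/mol of each other in the barrier, for each solvent. The charges are IAO charges. The labelled atoms are C2, the ring carbon with the two cyano groups, N3, the ring nitrogen with the fluorinated phenyl group, and C5, the ring methylene; at them C2-C5 breaks and N3-C5 rises to a double bond. At the transition state the labelled atoms bear 0.15 e less charge, signs aside, than at the reactant end of the path. Take 100 steps computed alike whose labelled atoms bear over 0.10 e less charge, signs aside, at the transition state: acetonitrile in the conductor-like model lowers the barrier in 31 of them, leaves it about the same in 36 and raises it in 33; this step is among the 31 with the lower barrier; in SMD acetonitrile lowers this step's barrier. On the same geometries the more reliable ωB97M-V/def2-TZVP gives this step a gas-phase barrier of 33.3 kcal/mol.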